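`COC(=O)[c:2]1[n:11][cH:6][cH:4][n:10][n:1]1.C[C:5](C=O)=[CH2:3]`

C2-C5 and C4-C3: are these the bonds you have to make here, and which bonds have to break? Look at the step as drawn: `COC(=O)[c:2]1[n:11][cH:6][cH:4][n:10][n:1]1.C[C:5](C=O)=[CH2:3]>>COC(=O)[C@:2]12[N:11]=[CH:6][C@H:4]([N:10]=[N:1]1)[CH2:3][C@:5]2(C)C=O`. As drawn, from left to right, this step is a Diels-Alder reaction of an azine with an alkene or allene.

You start from two molecules. One, `COC(=O)c1nccnn1`, is a six-membered ring of three nitrogen atoms and three carbon atoms, and it carries a methyl ester group. The other, `C=C(C)C=O`, is an open-chain aldehyde with a methylene end on its carbon-carbon double bond.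

Where do the new bonds go? C2 of the ring takes C5 of the aldehyde, and C4 of the ring takes C3. C2 and C4 stand opposite each other in the ring, with N1 and N10 on one side and N11 and C6 on the other.

What sits at these four atoms? C2 bears the ester group and C4 a single hydrogen. C5 bears the methyl group and the formyl group, and C3 is the methylene end with its two hydrogens.

Does anything come apart? No bond breaks outright, and you end with one molecule, `COC(=O)[C@@:2]12[N:11]=[CH:6][C@@H:4]([CH2:3][C@:5]1(C)C=O)[N:10]=[N:1]2`. It is a bicycle with C2 and C4 as its bridgeheads, and C5-C3 is its third bridge. C5-C3 drops to a single bond. In the former ring, C2-N1, C2-N11, N10-C4 and C6-C4 each drops to a single bond, while N1-N10 and N11-C6 each rises to a double bond.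

The level is B3LYP-D3(BJ)/def2-SVP in the gas phase, for geometries and harmonic frequencies too; throughout this class two molecules become one; both reaction energies are differences between the separate, relaxed molecules of the two sides, product side less reactant side; each species counts as an ideal gas at 1 atm, 298.15 K. The electronic reaction energy of this step, -11.9 kcal/mol, becomes 6.8 kcal/mol in free energy: the correction amounts to +18.7 kcal/mol. The entropy term alone comes to +16.3 kcal/mol: the product is one molecule where two moved and turned freely, and that motion is now vibration; zero-point energy and thermal enthalpy make up the other +2.4 kcal/mol of the correction. Taking every class together, over 22,021 computed steps in which two molecules become one, none larger than 28 non-hydrogen atoms, +18.1 kcal/mol is the median correction, and from +16.1 kcal/mol to +19.7 kcal/mol lie four in five; for a similar step of a class not counted here: add 18.1 kcal/mol to its electronic reaction energy; margin 2.0 kcal/mol. That count is mostly of cycloadditions, though, and a whole class of any kind can lie outside its margin, often at about 15 kcal/mol. +18.7 kcal/mol is the median correction of 586 counted steps of this one class; four in five of them lie from +17.4 kcal/mol to +20.2 kcal/mol; this step lies inside that range. For a further step of the class: add 18.7 kcal/mol to its electronic reaction energy to obtain the one in free energy; margin 1.5 kcal/mol, that range's farthest reach from its median; such a margin covers the correction alone and says nothing of how accurate either reaction energy is. This step by the coarser rule: 6.2 kcal/mol, against 6.8 kcal/mol from the calculation, a gap of 0.6 kcal/mol, inside that rule's margin of 2.0 kcal/mol. The class's rule on this step: -11.9 kcal/mol plus 18.7 kcal/mol gives 6.8 kcal/mol, which is the computed value to the tenth; the nearer estimate is the class's.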